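A sceptic starts from what is drawn: `O=C(C(F)(F)F)[C:13]1=[CH:8][CH2:4][CH2:9][CH:6]=[CH:1]1.O=C1OC(=O)[CH:10]=[CH:2]1>>O=C(C(F)(F)F)[c:13]1[cH:8][cH:4][cH:9][cH:6][cH:1]1.O=C1OC(=O)[CH2:10][CH2:2]1`. In the six-membered ring of the left-hand molecule, C4 and C9 are neighbouring ring carbons, and H4 sits on C4 while H9 sits on C9. C8 lies between C4 and C13, and C13 carries the trifluoroacetyl group. C6 is the other neighbour of C9. In the five-membered ring of the second molecule, C2 and C10 share a double bond, and each of them is joined to a carbonyl carbon.

The step drawn here, read from left to right, is a transfer of two hydrogens from a dihydroarene to an alkene, drawn as one step.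

Two bonds form, H4-C2 and H9-C10, and two break, H4-C4 and C9-H9. C2-C10 drops to a single bond.

What has to be known before anyone quotes a barrier for this? How high is the saddle point, and high in what kind of energy? Does one saddle point carry one number, or several?

The convention comes before any figure: energies are given in electronic energy at ωB97M-V/def2-TZVP//B3LYP-D3(BJ)/def2-SVP in the gas phase, unless something else is named, and a barrier is counted from the separated molecules. On that footing the saddle point stands at a 30.1 kcal/mol barrier in electronic energy above the separated molecules at ωB97M-V/def2-TZVP//B3LYP-D3(BJ)/def2-SVP in the gas phase.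

But molecules keep their zero-point motion, so what does that do to the figure? The answer is a 26.5 kcal/mol barrier in electronic energy with zero-point energy above the separated molecules at ωB97M-V/def2-TZVP//B3LYP-D3(BJ)/def2-SVP in the gas phase. And the enthalpy? Here the step has a 26.2 kcal/mol barrier in enthalpy above the separated molecules at ωB97M-V/def2-TZVP//B3LYP-D3(BJ)/def2-SVP in the gas phase.

The free energy of activation is the Gibbs energy of the saddle point minus that of the starting molecules in their chosen standard state, the quantity a rate constant carries in its exponent.

What number does that definition yield? With harmonic vibrations, the step has a 38.9 kcal/mol barrier in free energy (harmonic, 1 atm) above the separated molecules at ωB97M-V/def2-TZVP//B3LYP-D3(BJ)/def2-SVP in the gas phase. Does the handling of the low modes matter? Treated after Grimme, they give a 40.2 kcal/mol barrier in free energy (low modes after Grimme, 1 atm) above the separated molecules at ωB97M-V/def2-TZVP//B3LYP-D3(BJ)/def2-SVP in the gas phase. And what of the standard state? The harmonic treatment then gives a 37.0 kcal/mol barrier in free energy (harmonic, 1 M) above the separated molecules at ωB97M-V/def2-TZVP//B3LYP-D3(BJ)/def2-SVP in the gas phase, and the Grimme treatment gives a 38.3 kcal/mol barrier in free energy (low modes after Grimme, 1 M) above the separated molecules at ωB97M-V/def2-TZVP//B3LYP-D3(BJ)/def2-SVP in the gas phase.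

Going from electronic energy to free energy (low modes after Grimme, 1 M) at B3LYP-D3(BJ)/def2-SVP in the gas phase raises the barrier, counted from the separated molecules, by 8.2 kcal/mol.

Where does the step lead?

The calculation finds a reaction energy in electronic energy between the minima at the two ends of the path at ωB97M-V/def2-TZVP//B3LYP-D3(BJ)/def2-SVP in the gas phase that comes to -38.5 kcal/mol.

The step shows a reaction energy in electronic energy between the minima at the two ends of the path at B3LYP-D3(BJ)/def2-SVP in the gas phase that comes to -39.5 kcal/mol.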